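Which bonds change in this step, between which labelled atoms, and what does the calculation give for its barrier?

In the reaction as drawn, `FC(F)c1ccc([C:7]#[N+:2][S-:4])cc1.Br[C:9]#[CH:5]>>FC(F)c1ccc(-[c:7]2[n:2][s:4][c:9](Br)[cH:5]2)cc1`, C7 bears a benzene ring with a difluoromethyl group para to it, C9 bears bromine, and C5 bears hydrogen. The step drawn here, read from left to right, is a 1,3-dipolar cycloaddition of a nitrile sulfide to an alkyne.

In the nitrile sulfide `FC(F)c1ccc([C:7]#[N+:2][S-:4])cc1`, C7 is triple-bonded to N2, N2 bears the formal positive charge, and S4, the terminal atom, bears the formal negative charge. The alkyne `Br[C:9]#[CH:5]` is bromoethyne, with its triple bond between C5 and C9. Two bonds form: C7-C5 joins the aryl-bearing carbon of the nitrile sulfide to the hydrogen-bearing carbon of the alkyne, and S4-C9 joins the terminal sulfur to the bromine-bearing carbon. The drawn product is `FC(F)c1ccc(-[c:7]2[n:2][s:4][c:9](Br)[cH:5]2)cc1`, an isothiazole, a five-membered ring of three carbons, one nitrogen and one sulfur, with no formal charge. Drawn as triple bonds in the reactants, C7-N2 and C5-C9 stand as ring bonds in the product. The bromine ends on the ring carbon next to sulfur, and the aryl group on the ring carbon next to nitrogen.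

The geometries are those optimised in the gas phase, and a solvent model enters by single-point energies on them; every barrier is taken from the separated molecules; one level serves throughout, B3LYP-D3(BJ)/def2-SVP, and the energies are electronic. This step's barrier stands at 8.6 kcal/mol in the gas phase and at 10.1 kcal/mol in a conductor-like polarizable continuum model of acetonitrile, and the shift is +1.5 kcal/mol. With 413 steps of this class counted, eight of ten shifts lie from +1.9 kcal/mol to +3.8 kcal/mol, around a median of +2.5 kcal/mol; this step is one of the counted; it lies below that span. With a further step of the class in view, the barrier in the gas phase plus 2.5 kcal/mol serves as the estimate of the one in the conductor-like model of acetonitrile, plus or minus 1.3 kcal/mol (so far does the span reach from its median); that margin is on the change of medium alone; the margin of this class is larger than half of its median shift (1.3 kcal/mol against 2.5 kcal/mol): in eight of ten counted steps the barrier shifts the same way, by +1.9 kcal/mol at one end and +3.8 kcal/mol at the other. With this step's own numbers the rule reads 8.6 kcal/mol plus 2.5 kcal/mol, or 11.1 kcal/mol, beside 10.1 kcal/mol computed in the conductor-like model of acetonitrile; the gap, 1.0 kcal/mol, lies inside the margin; without the 2.5 kcal/mol of the rule the gap is 1.5 kcal/mol; the margin goes by the span's longer side, so a step past the end that lies nearer the median may still be inside it.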